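In `F/[CH:5]=[CH:7]/[CH:8]=[CH2:6].Clc1ccccc1[CH:3]=[O:2]>>F[C@@H:5]1[CH:7]=[CH:8][CH2:6][C@H:3](c2ccccc2Cl)[O:2]1` two bonds have to be made, C6-C3 and C5-O2, and a six-membered ring closes through them. C3-O2 drops to a single bond. C7-C5 drops to a single bond, C6-C8 drops to a single bond, and C8-C7 rises to a double bond. That is the 2-chlorophenyl member. The 3-cyanophenyl member keeps the diene and takes `N#Cc1cccc([CH:3]=[O:2])c1` in place of `Clc1ccccc1[CH:3]=[O:2]`.

Exactly one thing differs: the aryl group on C3. C3 is an atom that gains a bond, so the change stands directly on a reacting atom. In the 2-chlorophenyl group the chlorine stands on the ring carbon adjacent to the carbon that carries C3. In the 3-cyanophenyl group one ring carbon lies between the carbon with the cyano group and the carbon that carries C3.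

What has to be known before anything can be said about this exchange? Does the barrier move at all, and in which direction? Does C6-C3, the new bond at the carbon with the changed group, have another length at the transition state? And what of C5-O2, the new bond at the oxygen of the same carbonyl group?

What follows is electronic energy at ωB97M-V/def2-TZVP on geometries from B3LYP-D3(BJ)/def2-SVP in the gas phase, with each barrier counted from the separated molecules, wherever nothing else is named. For the exchange itself, from the 2-chlorophenyl member to the 3-cyanophenyl member the barrier in electronic energy above the separated molecules at ωB97M-V/def2-TZVP//B3LYP-D3(BJ)/def2-SVP in the gas phase goes up by 1.1 kcal/mol, from 19.5 kcal/mol to 20.6 kcal/mol.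

What do the two saddle points look like? In the 2-chlorophenyl member the reacting atoms form a ring of six atoms, endo. In the 3-cyanophenyl member the reacting atoms form a ring of six atoms, endo.

Shape alone leaves the bonds open, and a measure of them has to be named: the bond orders are of Wiberg's kind, in the IAO basis, at B3LYP-D3(BJ)/def2-SVP. How long are C6-C3 and C5-O2 at the transition state, and how much of its change in bond order has each made? The two members are about the same in the C6-C3 distance, the C5-O2 distance, the share of its change in bond order that C6-C3 has made and the share of its change in bond order that C5-O2 has made, all at the transition state.

Does either member place its transition state elsewhere along the path? The transition state is central in both members.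

Then the far end of the path has to be checked: does the exchange of the aryl group alter what the finished ring holds in energy? The reaction energy in electronic energy between the separate, relaxed molecules of the two sides at ωB97M-V/def2-TZVP//B3LYP-D3(BJ)/def2-SVP in the gas phase for the 2-chlorophenyl member, -30.9 kcal/mol, and that for the 3-cyanophenyl member, -30.1 kcal/mol, are about the same.

One test remains for a sceptic: does the gap between the members appear in the energies at the level of the geometries as well? The barrier in electronic energy above the separated molecules at B3LYP-D3(BJ)/def2-SVP in the gas phase for the 3-cyanophenyl member, 15.7 kcal/mol, is higher than that for the 2-chlorophenyl member, 14.4 kcal/mol.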